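`CC(C)(C)[C:9]#[N+:8][N-:2]C.CS[C:7]#[CH:4]`

We have two bonds to make, C9-C4 and N2-C7, and the drawing gives us none to break outright. Let us write the step on the board: `CC(C)(C)[C:9]#[N+:8][N-:2]C.CS[C:7]#[CH:4]>>CS[c:7]1[n:2](C)[n:8][c:9](C(C)(C)C)[cH:4]1`. The step drawn here, read from left to right, is a 1,3-dipolar cycloaddition of a nitrile imine to an alkyne.

Take the left side slowly. In the nitrile imine, C9 carries the tert-butyl group and is triple-bonded to N8. N8 bears the formal plus charge and is bonded to N2, and N2 bears the formal minus charge and a methyl group. In the alkyne, the triple bond runs between C4, which holds the terminal hydrogen, and C7, which holds the sulfur of the methylthio group.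

Now the right side. The atoms C9, N8, N2, C7 and C4 stand in a ring of five atoms, and each substituent has stayed on its atom: the tert-butyl group on C9, the methyl group on N2, the sulfur on C7, the hydrogen on C4. So C9-C4 links the carbon with the tert-butyl group to the carbon with the hydrogen, and N2-C7 links the methylated nitrogen to the carbon with the sulfur. C9-N8 and C4-C7 are drawn as triple bonds on the left and stand as ring bonds on the right.

We are ready to walk along the path, and we fix our conventions for the walk. Unless the sentence names something else, read every energy as electronic energy at B3LYP-D3(BJ)/def2-SVP in the gas phase and every barrier as measured from the complex of the two partners. For the bonds, the bond orders are of Wiberg's kind, in the IAO basis.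

We put our eyes on the pair C9 and C4, then on the pair N2 and C7. 1% of the way along the stretch of the path in which the bonds change, the electronic energy at B3LYP-D3(BJ)/def2-SVP in the gas phase lies 3.9 kcal/mol above the complex of the two partners; C9-C4 measures 2.56 Å (bond order 0.09), N2-C7 measures 2.71 Å (0.07).

Where does the transition state lie? The transition state comes at 18% of the stretch of the path in which the bonds change.

How high is the barrier to it? The calculation finds a barrier of 5.4 kcal/mol in electronic energy above the complex of the two partners at B3LYP-D3(BJ)/def2-SVP in the gas phase. Beside it we write a barrier of 7.7 kcal/mol in electronic energy above the complex of the two partners at ωB97M-V/def2-TZVP//B3LYP-D3(BJ)/def2-SVP in the gas phase.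

How far have the bond changes come at that saddle point? Judged by how far the bond changes have come at the transition state, 14% on average (under 40% early, over 60% late), the transition state is early; the per cent of the stretch says where it lies on the way, which is another measure. The path runs in one stage.

How do C9-C4 and N2-C7 stand at the other end of the stretch? 100% of the way along the stretch of the path in which the bonds change, the electronic energy at B3LYP-D3(BJ)/def2-SVP in the gas phase lies 84.1 kcal/mol below the complex of the two partners; C9-C4 measures 1.46 Å (bond order 1.24), N2-C7 measures 1.41 Å (1.18).

Note that at 100% of that stretch the path is not yet at its end: the energy there lies 22.7 kcal/mol above the minimum at the product end of the path. For the step as drawn we write down a reaction energy that comes to -106.8 kcal/mol in electronic energy between the minima at the two ends of the path at B3LYP-D3(BJ)/def2-SVP in the gas phase.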